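The azide `C=C[N:1]=[N+:9]=[N-:4]` carries a vinyl group on N1, its central atom N9 has the formal positive charge, and its other end N4 is a terminal nitrogen with a formal negative charge. The alkene `CCOC(=O)[CH:7]=[C:6](C)C` has two different ends: C7 bears the ethoxycarbonyl group and one hydrogen, and C6 bears two methyl groups. Each molecule offers two distinct ends to the other, and two orientations are open. In one orientation, `C=C[N:1]=[N+:9]=[N-:4].CCOC(=O)[CH:7]=[C:6](C)C>>C=C[N:1]1[N:9]=[N:4][C@@H:7](C(=O)OCC)[C:6]1(C)C`, N1 joins C6 and N4 joins C7, placing the ethoxycarbonyl-bearing carbon at the terminal nitrogen. In the other, `C=C[N:1]=[N+:9]=[N-:4].CCOC(=O)[CH:7]=[C:6](C)C>>C=C[N:1]1[N:9]=[N:4][C:6](C)(C)[C@H:7]1C(=O)OCC`, N1 joins C7 and N4 joins C6, placing the ethoxycarbonyl-bearing carbon at the substituted nitrogen. Two bonds form on each path, and the ring drawn in each product has five atoms. On each path N1-N9 drops to a single bond, and the carbon-carbon double bond C6-C7 drops to a single bond as well.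

From these structures the forecaster reasoned that the azide would act as the electron-rich molecule and the alkene as the electron-poor one. It mistakenly reasoned that the filled orbital of the azide would be concentrated on N4, whereas in an azide that orbital is larger on the substituted nitrogen, here N1. Building on that mistaken premise, it argued that conjugation with the vinyl group would deactivate N1 further. The forecaster reasoned that the empty orbital of the alkene would be concentrated on the gem-dimethyl carbon C6. Matching these ends, as the forecaster had assigned them, should place N4 on C6 and N1 on C7. The forecaster judged that a new bond from C6 to the bare N4 would also meet less obstruction than one to the vinyl-bearing N1. The forecaster expected that the path with the ethoxycarbonyl-bearing carbon at the substituted nitrogen would have the lower barrier, and it guessed a definite size for the gap.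

Here the level is ωB97M-V/def2-TZVP//B3LYP-D3(BJ)/def2-SVP in the gas phase, energies are told in electronic energy and a barrier is measured from the separated molecules, save where something else is named. The blind forecast that the ethoxycarbonyl-bearing carbon at substituted nitrogen path would have the lower barrier does not hold: the barrier in electronic energy above the separated molecules at ωB97M-V/def2-TZVP//B3LYP-D3(BJ)/def2-SVP in the gas phase on the ethoxycarbonyl-bearing carbon at substituted nitrogen path, 21.7 kcal/mol, is higher than that on the ethoxycarbonyl-bearing carbon at terminal nitrogen path, 19.3 kcal/mol. On the size of the separation, the blind forecast of 3.5 kcal/mol for the gap by which the ethoxycarbonyl-bearing carbon at substituted nitrogen path would lie below the other, both barriers taken in electronic energy above the separated molecules at ωB97M-V/def2-TZVP//B3LYP-D3(BJ)/def2-SVP in the gas phase, came out 5.9 kcal/mol too large.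

Now for the two saddle points. Bond orders are Wiberg bond orders in the IAO basis, at B3LYP-D3(BJ)/def2-SVP. At each transition state the reacting atoms form a ring of five atoms, and the non-reacting carbonyl group on C7 is s-cis.

Take the path that joins N1 to C6. There, N4-C7 at the transition state of the ethoxycarbonyl-bearing carbon at terminal nitrogen path, 2.17 Å, is longer than N1-C6, 2.11 Å. In bond order, N1-C6 stands at 36% of its change in bond order at the transition state of the ethoxycarbonyl-bearing carbon at terminal nitrogen path, and N4-C7 stands at 35% of its change in bond order. N1-C6 and N4-C7 are about equally far along at the transition state of the ethoxycarbonyl-bearing carbon at terminal nitrogen path.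

Take next the path that joins N1 to C7. Here, N1-C7 at the transition state of the ethoxycarbonyl-bearing carbon at substituted nitrogen path, 2.16 Å, is longer than N4-C6, 2.04 Å. On the bond-order scale, N1-C7 stands at 33% of its change in bond order at the transition state of the ethoxycarbonyl-bearing carbon at substituted nitrogen path, and N4-C6 stands at 43% of its change in bond order. As for the position of the saddle points along the reaction coordinate, the transition state is early in both paths.

Both barriers share the zero of the separated azide and alkene. The barrier in electronic energy above the separated molecules at ωB97M-V/def2-TZVP//B3LYP-D3(BJ)/def2-SVP in the gas phase of the ethoxycarbonyl-bearing carbon at substituted nitrogen path lies 2.4 kcal/mol above that of the ethoxycarbonyl-bearing carbon at terminal nitrogen path. The ethoxycarbonyl-bearing carbon at terminal nitrogen path is favoured over the ethoxycarbonyl-bearing carbon at substituted nitrogen path, of the paths computed.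

The ring products come next. The reaction energy in electronic energy between the separate, relaxed molecules of the two sides at ωB97M-V/def2-TZVP//B3LYP-D3(BJ)/def2-SVP in the gas phase on the ethoxycarbonyl-bearing carbon at substituted nitrogen path, -31.9 kcal/mol, is lower than that on the ethoxycarbonyl-bearing carbon at terminal nitrogen path, -26.3 kcal/mol. For the level used to optimise the geometries, the barrier in electronic energy above the separated molecules at B3LYP-D3(BJ)/def2-SVP in the gas phase on the ethoxycarbonyl-bearing carbon at substituted nitrogen path, 15.2 kcal/mol, is higher than that on the ethoxycarbonyl-bearing carbon at terminal nitrogen path, 13.2 kcal/mol.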